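`C[N-:7][N+:2]#[C:4]c1ccc(F)cc1.N#C[C:1](C#N)=[CH2:5]`

What the forecaster could see: the structures, the bonds that change, the level, the medium and what was asked. What it could not see: any number of the calculation. Start with the drawing. N7 carries a methyl group, C4 carries the fluorophenyl ring, C1 carries two cyano groups, and C5 is a bare methylene end. Two bonds form, C4-C5 and N7-C1, and they close a ring of five atoms. Partner A is `C[N-:7][N+:2]#[C:4]c1ccc(F)cc1`, which bears N2, C4 and N7, and partner B is `[CH2:5]=[C:1](C#N)C#N`, which bears C1 and C5.

The forecaster pictured C4, N2 and N7 as a dipole. It reasoned that C4 would be the nucleophilic end, with the largest share of the highest occupied orbital. The forecaster thought that C5 would be the electrophilic site, since the two cyano groups should pull the empty orbital onto the carbon remote from them. From that match one would expect the C4-C5 contact to get going early. N7-C1 was expected to trail, forming at a carbon that already bears two cyano groups, next to the methyl on N7. It guessed a C4-C5 distance clearly shorter than the N7-C1 distance at the transition state. The forecaster argued that the orbital gap between the two partners would be small, so the barrier should be low. It expected a strongly exothermic step and a transition state early on the path, with little of the ring formed yet.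

Now the calculation, geometry to begin with. It locates a saddle point with a single imaginary frequency of 115i cm-1. The optimised structure has C4-C5 measuring 2.33 Å at the transition state. The forecast of 2.15 Å for C4-C5 came out 0.18 Å too short. At the other end of partner A stands N7-C1 measuring 2.83 Å. The forecast of 2.60 Å for N7-C1 came out 0.23 Å too short. For scale, the same two contacts end up as C4-C5 measuring 1.52 Å at the product end of the path and N7-C1 measuring 1.48 Å. Next, the motion through the saddle point: C4-C5 makes up 88% of the stretching of the two forming bonds in the imaginary mode, and N7-C1 makes up 12% of the stretching of the two forming bonds in the imaginary mode.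

Geometry done, on to the bonding. For the bookkeeping from here on, the bond orders are of Wiberg's kind, in the IAO basis and the charges are IAO charges, at B3LYP-D3(BJ)/def2-SVP. The bond order of C4-C5 at the transition state, 0.24, is larger than that of N7-C1, 0.08. Among the old bonds, the calculation has a bond order of 2.00 for C4-N2 at the transition state, a bond order of 1.57 for C5-C1 and a bond order of 1.58 for N7-N2. How far along is that? C4-C5 stands at 15% of its change in bond order, and N7-C1 stands at 4% of its change in bond order. The two forming bonds have made 10% of their change in bond order on average. The blind forecast that the transition state would be early holds: this is an early transition state.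

Keep the frontier orbitals in these notes too. Partner A has the HOMO of partner A at -5.9 eV at B3LYP-D3(BJ)/def2-SVP and the LUMO of partner A at -1.5 eV at B3LYP-D3(BJ)/def2-SVP. Partner B has the HOMO of partner B at -8.6 eV at B3LYP-D3(BJ)/def2-SVP and the LUMO of partner B at -3.0 eV at B3LYP-D3(BJ)/def2-SVP. Pairing them across the two molecules, the gap from the HOMO of partner B to the LUMO of partner A at B3LYP-D3(BJ)/def2-SVP, 7.2 eV, is larger than the gap from the HOMO of partner A to the LUMO of partner B at B3LYP-D3(BJ)/def2-SVP, 2.9 eV.

Then charge. Between the molecules, partner A has given up 0.20 e of charge at the transition state, and partner B has taken up 0.20 e of charge at the transition state. Atom by atom, the carbon of partner A that enters the new carbon-carbon bond carries -0.06 e on C4 at the reactant end of the path, then -0.01 e on C4 at the transition state. The nitrogen end of that partner has -0.21 e on N7 at the reactant end of the path, then -0.17 e on N7 at the transition state. On partner B, the methylene end shows -0.21 e on C5 at the reactant end of the path, then -0.21 e on C5 at the transition state. The carbon with the two cyano groups shows -0.08 e on C1 at the reactant end of the path, then -0.11 e on C1 at the transition state.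

Energies come last. Barriers are counted from the complex of the two partners; unless something else is named they are given in electronic energy, in the gas phase, at ωB97M-V/def2-TZVP//B3LYP-D3(BJ)/def2-SVP. Over the whole step the calculation has a -60.1 kcal/mol reaction energy in electronic energy between the minima at the two ends of the path at ωB97M-V/def2-TZVP//B3LYP-D3(BJ)/def2-SVP in the gas phase. What does it cost to bring the two molecules into shape for the saddle point? Partner A asks for 3.0 kcal/mol of electronic energy to distort partner A into its transition-state shape at B3LYP-D3(BJ)/def2-SVP in the gas phase. Partner B asks for 1.9 kcal/mol of electronic energy to distort partner B into its transition-state shape at B3LYP-D3(BJ)/def2-SVP in the gas phase. Against these stands an electronic interaction energy of -15.3 kcal/mol between the two distorted partners at the transition state at B3LYP-D3(BJ)/def2-SVP in the gas phase.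

Does the medium change the climb? Going from the gas phase to the SMD (solvation model based on density) continuum model of acetonitrile at B3LYP-D3(BJ)/def2-SVP, in electronic energy, moves the barrier, counted from the separated molecules, by 0.1 kcal/mol, which counts as about the same. For the other solvent, going from the gas phase to the SMD (solvation model based on density) continuum model of toluene at B3LYP-D3(BJ)/def2-SVP, in electronic energy, moves the barrier, counted from the separated molecules, by 0.3 kcal/mol, which counts as about the same.

That leaves the height itself, across the methods. On the geometries optimised at B3LYP-D3(BJ)/def2-SVP, the saddle point's and those of the minima on both sides, the barrier in electronic energy above the complex of the two partners in the gas phase comes to 0.3 kcal/mol at B3LYP-D3(BJ)/def2-SVP, 0.9 kcal/mol at B3LYP/6-31G(d), 0.6 kcal/mol at B3LYP-D3(BJ)/def2-TZVP, 1.2 kcal/mol at M06-2X/6-311+G(d,p) and 1.5 kcal/mol at ωB97M-V/def2-TZVP. The blind forecast of 8.5 kcal/mol for the barrier in electronic energy above the complex of the two partners at ωB97M-V/def2-TZVP//B3LYP-D3(BJ)/def2-SVP in the gas phase came out 7.0 kcal/mol too high.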